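What is the barrier of the step `O=[N+]([O-])c1ccc([N:6]=[N+:2]=[N-:9])cc1.C[C:7]#[CH:8]>>C[c:7]1[n:6](-c2ccc([N+](=O)[O-])cc2)[n:2][n:9][cH:8]1`, and what does that number depend on?

N6 of the azide carries the para-nitrophenyl ring, N2 stands in the middle of the chain and N9 is its terminal atom. In the alkyne, C7 carries the methyl group and C8 carries a hydrogen. The new bonds are N6-C7 and N9-C8, so the methyl-bearing carbon ends up beside the aryl-bearing nitrogen. The product holds a ring of five atoms.

As drawn, from left to right, this step is a 1,3-dipolar cycloaddition of an azide to an alkyne.

From the structures one would expect the aryl group to lower the frontier orbitals of the azide. The forecaster reasoned that the alkyne would act as donor and the azide as acceptor. The forecaster judged that this orbital match would be only moderate. The methyl group beside the aryl ring should add to the barrier. The forecaster reasoned that both pi systems would have to bend toward the geometry of the ring. The forecaster argued that two pi bonds would give way to two sigma bonds and that the new ring would add further stabilisation. It expected the reaction to release energy from that exchange.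

For the answer, unless the sentence names something else, read every energy as electronic energy at ωB97M-V/def2-TZVP on geometries from B3LYP-D3(BJ)/def2-SVP in the gas phase and every barrier as measured from the separated molecules. The calculation finds a 20.0 kcal/mol barrier above the separated molecules, in electronic energy at ωB97M-V/def2-TZVP//B3LYP-D3(BJ)/def2-SVP in the gas phase for the saddle point. The blind forecast of 26.0 kcal/mol for the barrier in electronic energy above the separated molecules at ωB97M-V/def2-TZVP//B3LYP-D3(BJ)/def2-SVP in the gas phase proved 6.0 kcal/mol too high.

That number depends first on where the count begins. The separated molecules are one starting point; the other is the complex of the two partners, the minimum at the reactant end of the path. The same saddle point also carries a 24.8 kcal/mol barrier above the complex of the two partners, in electronic energy at ωB97M-V/def2-TZVP//B3LYP-D3(BJ)/def2-SVP in the gas phase.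

The number depends next on the level of theory, with the geometries left as they are. With the saddle point and the minima on both sides kept as optimised at B3LYP-D3(BJ)/def2-SVP, the barrier in electronic energy above the separated molecules in the gas phase comes to 13.5 kcal/mol at B3LYP-D3(BJ)/def2-SVP, 11.4 kcal/mol at B3LYP-D3(BJ)/6-31G(d), 19.2 kcal/mol at ωB97X-D/6-311+G(d,p), 21.4 kcal/mol at ωB97X-D/def2-TZVP and 20.0 kcal/mol at ωB97M-V/def2-TZVP. One shift concerns the basis set alone: with B3LYP-D3(BJ)/def2-SVP as the reference, B3LYP-D3(BJ)/6-31G(d)//B3LYP-D3(BJ)/def2-SVP gives a barrier, counted from the separated molecules, that is 2.1 kcal/mol lower, in electronic energy in the gas phase. Two shifts remain: with B3LYP-D3(BJ)/def2-SVP as the reference, ωB97X-D/6-311+G(d,p)//B3LYP-D3(BJ)/def2-SVP gives a barrier, counted from the separated molecules, that is 5.7 kcal/mol higher, in electronic energy in the gas phase, and with B3LYP-D3(BJ)/def2-SVP as the reference, ωB97X-D/def2-TZVP//B3LYP-D3(BJ)/def2-SVP gives a barrier, counted from the separated molecules, that is 7.9 kcal/mol higher, in electronic energy in the gas phase.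

Last comes where the step leads. On the energy of the whole step, the blind forecast of -55.0 kcal/mol for the reaction energy in electronic energy between the separate, relaxed molecules of the two sides at ωB97M-V/def2-TZVP//B3LYP-D3(BJ)/def2-SVP in the gas phase proved 14.1 kcal/mol too high. The calculation gives a -69.1 kcal/mol reaction energy between the separate, relaxed molecules of the two sides, in electronic energy at ωB97M-V/def2-TZVP//B3LYP-D3(BJ)/def2-SVP in the gas phase. The computed path has a -64.3 kcal/mol reaction energy between the minima at the two ends of the path, in electronic energy at ωB97M-V/def2-TZVP//B3LYP-D3(BJ)/def2-SVP in the gas phase. The same path shows a -62.4 kcal/mol reaction energy between the minima at the two ends of the path, in electronic energy at B3LYP-D3(BJ)/def2-SVP in the gas phase.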